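Start at the reactant end of the path, with a substituted pyridine in hand and its azide group still open. The reaction as drawn is `Cc1cc(C2CC2)c[c:3]([N:6]=[N+:9]=[N-:8])[n:1]1>>Cc1cc(C2CC2)c[c:3]2[n:6][n:9][n:8][n:1]12`. As drawn, from left to right, this step is an azide-tetrazole ring closure.

Read the left side the way you would read a bottle label. The six-membered ring carries three groups: a methyl group, a cyclopropyl group and the azide. The ring nitrogen is N1. The azide hangs on C3, a ring carbon next to N1, and the methyl group stands on the other carbon next to N1. The cyclopropyl group stands across the ring from N1. Along the azide chain the atoms run N6, N9, N8. N6 is bonded to C3, N9 is the middle atom with the formal plus charge, and N8 is the end atom with the formal minus charge.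

Now read the right side. N1-N8 is the one bond drawn as forming. The drawing leaves the methyl and cyclopropyl groups as they are, and it shows no formal charges. A new five-membered ring, with four nitrogens and one carbon, shares an edge with the six-membered ring.

Anyone holding this azide wants to know what it takes to tie N8 to N1. For the energies, unless something else is named, barriers are counted from the minimum at the reactant end of the path and given in electronic energy, in the gas phase, at B3LYP-D3(BJ)/def2-SVP. For the bonds, charges are IAO charges and bond orders are Wiberg bond orders in the IAO basis.

N1 and N8 are the two atoms to look at. At 2% of the stretch of the path in which the bonds change, the electronic energy at B3LYP-D3(BJ)/def2-SVP in the gas phase is 13.6 kcal/mol above the minimum at the reactant end of the path, with N1-N8 at 2.46 Å (bond order 0.09).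

Where does the transition state lie? The transition state is reached at 46% of the stretch of the path in which the bonds change.

How far has N1-N8 come at that place? At 46% of the stretch of the path in which the bonds change, the electronic energy at B3LYP-D3(BJ)/def2-SVP in the gas phase is 19.5 kcal/mol above the minimum at the reactant end of the path, with N1-N8 at 2.01 Å (bond order 0.43).

Does that count as early or late? Early or late is judged here by the bond order: the forming bond has come 35% of its way at the transition state (early under 40%, late over 60%), which makes it early; the place on the way, in per cent of the stretch, is a second measure.

How high is the climb? The calculation has it as a barrier of 19.5 kcal/mol above the minimum at the reactant end of the path, in electronic energy at B3LYP-D3(BJ)/def2-SVP in the gas phase. Beside it stands a barrier of 19.3 kcal/mol above the minimum at the reactant end of the path, in electronic energy at ωB97M-V/def2-TZVP//B3LYP-D3(BJ)/def2-SVP in the gas phase.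

By what point has N1-N8 made half of its change? N1-N8 has made half of its change by 60% of the stretch of the path in which the bonds change.

Take N1 and N8 once more, at the closing end of the stretch. At 97% of the stretch of the path in which the bonds change, the electronic energy at B3LYP-D3(BJ)/def2-SVP in the gas phase is 4.6 kcal/mol above the minimum at the reactant end of the path, with N1-N8 at 1.45 Å (bond order 1.08). The point at 97% of that stretch is not the path's end: its energy stands 5.3 kcal/mol above the minimum at the product end of the path. For the step as a whole, the calculation gives a reaction energy that comes to -0.7 kcal/mol between the minima at the two ends of the path, in electronic energy at B3LYP-D3(BJ)/def2-SVP in the gas phase.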